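A ring meets the eye at once in the drawn reaction, `C/[N:7]=[CH:6]/C.N/[CH:8]=[CH:3]\N>>C[N:7]1[CH:8](N)[CH:3](N)[CH:6]1C`. Partner A is `N/[CH:8]=[CH:3]\N`, which bears C3 and C8, and partner B is `C/[CH:6]=[N:7]/C`, which bears C6 and N7. In partner B, C6 carries a methyl group and a hydrogen and is doubly bonded to N7, which carries the other methyl group. In partner A, C3 and C8 are joined by a double bond, each carries one amino group, and the two amino groups are drawn on the same side of that double bond. Neither partner holds a ring or a formal charge. In the product, the atoms N7, C8, C3 and C6 make up a four-membered ring. C6-C3 is a new bond, N7-C8 is a new bond, C3-C8 drops to a single bond and C6-N7 drops to a single bond. All three ring carbons keep one hydrogen, and the methyl group stays on N7.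

The forecaster thought of the step as a formal cycloaddition of the two double bonds. It reasoned that a synchronous closure of both new bonds should be electronically disfavoured. The forecaster expected a strongly asynchronous transition state. The forecaster reasoned that the amino groups should make partner A a strong nucleophile and that C6 should be the electrophilic end of partner B. It expected C3 to attack C6. Such an attack should place positive charge on C8 and negative charge on N7. The forecaster expected N7 to reach C8 with a lag. It guessed a partly formed C6-C3 bond and a long N7-C8 distance at the transition state. The forecaster argued that the forbidden-type geometry should make the climb costly. It argued further that the pairing of the two partners should lower that cost relative to an unactivated case. The forecaster concluded that one bond in progress and one largely unformed would put the transition state midway overall. It judged that look central.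

How long are the new bonds? The optimised structures have a C6-C3 distance of 1.56 Å at the product end of the path and a C6-C3 distance of 1.83 Å at the transition state. The forecast of 2.05 Å for C6-C3 was 0.22 Å too long. The other new bond is N7-C8. Its two structures show an N7-C8 distance of 1.47 Å at the product end of the path and an N7-C8 distance of 2.45 Å at the transition state. The forecast of 2.55 Å for N7-C8 was 0.10 Å too long, which counts as a hit.

How the electrons have shifted is a matter of bond orders and charges. Bond orders are Wiberg bond orders in the IAO basis and charges are IAO charges, at B3LYP-D3(BJ)/def2-SVP. The saddle point carries a bond order of 0.59 for C6-C3 at the transition state, beside a bond order of 0.13 for N7-C8. The two drawn double bonds stand at a bond order of 1.11 for C3-C8 and a bond order of 1.27 for C6-N7. Between the partners, partner A has given up 0.48 e of charge at the transition state, and partner B has taken up 0.48 e of charge at the transition state. Set against the product, C6-C3 has made 61% of its change in bond order at the transition state, and N7-C8 has made 13% of its change in bond order. At the transition state, C6-C3 is further along than N7-C8. The two forming bonds have made 37% of their change in bond order on average at the transition state. The blind forecast that the transition state would be central does not hold: this is an early transition state.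

Energies remain. What follows is electronic energy at ωB97M-V/def2-TZVP on geometries from B3LYP-D3(BJ)/def2-SVP in the gas phase wherever nothing else is named, with each barrier counted from the complex of the two partners. The frontier orbitals include the HOMO of partner A at -5.0 eV at B3LYP-D3(BJ)/def2-SVP and the LUMO of partner B at 0.1 eV at B3LYP-D3(BJ)/def2-SVP. Across the pair stand the HOMO of partner B at -6.7 eV at B3LYP-D3(BJ)/def2-SVP and the LUMO of partner A at 1.3 eV at B3LYP-D3(BJ)/def2-SVP. The gap from the HOMO of partner A to the LUMO of partner B at B3LYP-D3(BJ)/def2-SVP, 5.1 eV, is smaller than the gap from the HOMO of partner B to the LUMO of partner A at B3LYP-D3(BJ)/def2-SVP, 8.1 eV. Along the reaction path, the path runs in one stage. The two ends of that path are separated by a reaction energy of -9.8 kcal/mol in electronic energy between the minima at the two ends of the path at ωB97M-V/def2-TZVP//B3LYP-D3(BJ)/def2-SVP in the gas phase. The height of the saddle point is the remaining quantity. On the geometries optimised at B3LYP-D3(BJ)/def2-SVP, the saddle point's and those of the minima on both sides, the barrier in electronic energy above the complex of the two partners in the gas phase comes to 55.4 kcal/mol at B3LYP-D3(BJ)/def2-SVP, 56.6 kcal/mol at M06-2X/def2-TZVP and 55.4 kcal/mol at ωB97M-V/def2-TZVP. The blind forecast of 30.0 kcal/mol for the barrier in electronic energy above the complex of the two partners at ωB97M-V/def2-TZVP//B3LYP-D3(BJ)/def2-SVP in the gas phase was 25.4 kcal/mol too low.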